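`CC(C)(C)[C:2]#[N+:8][CH2-:6].CO[C:1]#[CH:9]`

Two bonds have to be made, C2-C9 and C6-C1, and none has to be broken. The step as drawn is `CC(C)(C)[C:2]#[N+:8][CH2-:6].CO[C:1]#[CH:9]>>CO[C:1]1=[CH:9][C:2](C(C)(C)C)=[N:8][CH2:6]1`. The step drawn here, read from left to right, is a 1,3-dipolar cycloaddition of a nitrile ylide to an alkyne. The nitrile ylide `CC(C)(C)[C:2]#[N+:8][CH2-:6]` carries a tert-butyl group on C2. C2 is joined to N8, which bears the positive formal charge, and N8 is joined to the methylene carbon C6, which bears the negative formal charge. The alkyne `CO[C:1]#[CH:9]` has a methoxy group on C1 and a single hydrogen on the terminal carbon C9. In the product `CO[C:1]1=[CH:9][C:2](C(C)(C)C)=[N:8][CH2:6]1`, C1 still bears the methoxy group and C2 still bears the tert-butyl group. Both new bonds are carbon-carbon bonds, and each joins one end of the ylide to one end of the alkyne: the hydrogen-bearing C9 is bonded to the tert-butyl-bearing C2, and the methoxy-bearing C1 is bonded to the methylene carbon C6. The three atoms C2, N8 and C6 and the two atoms C1 and C9 make up the new ring. The product contains a five-membered ring and carries no formal charges. C9-C1 is drawn as a triple bond in the alkyne and as a double bond in the product, and C2-N8 likewise goes from a triple bond in the ylide to a double bond in the product.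

Throughout the path, unless something else is named, an energy here is an electronic energy at B3LYP-D3(BJ)/def2-SVP in the gas phase and a barrier is counted from the complex of the two partners. In addition, by bond order is meant the Wiberg bond order in the IAO basis. The atoms to watch are C2 and C9 on one side of the ring, C6 and C1 on the other. 3% of the way along the stretch of the path in which the bonds change, the electronic energy at B3LYP-D3(BJ)/def2-SVP in the gas phase lies 7.5 kcal/mol above the complex of the two partners; C2-C9 measures 2.75 Å (bond order 0.07), C6-C1 measures 2.74 Å (0.07).

Where does the transition state lie? The transition state comes at 23% of the stretch of the path in which the bonds change. How high is the barrier at that saddle point? The step has a barrier that comes to 9.6 kcal/mol above the complex of the two partners, in electronic energy at B3LYP-D3(BJ)/def2-SVP in the gas phase. The same saddle point has a barrier that comes to 10.9 kcal/mol above the complex of the two partners, in electronic energy at ωB97M-V/def2-TZVP//B3LYP-D3(BJ)/def2-SVP in the gas phase. How far have the two forming bonds come at the transition state? The two forming bonds have made 17% of their change in bond order at the transition state, on average: by that measure (under 40% early, over 60% late) it is early; where it lies on the way, in per cent of the stretch, is another measure. The path has a single stage.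

The next atoms to look at are again C2 and C9, then C6 and C1, now on the far side of the saddle point. 51% of the way along the stretch of the path in which the bonds change, the electronic energy at B3LYP-D3(BJ)/def2-SVP in the gas phase lies 7.5 kcal/mol below the complex of the two partners; C2-C9 measures 2.37 Å (bond order 0.56), C6-C1 measures 1.92 Å (0.69). The path goes on beyond the point at 51% of that stretch: the energy there is still 92.9 kcal/mol above the minimum at the product end of the path. The calculation gives a -100.4 kcal/mol reaction energy between the minima at the two ends of the path, in electronic energy at B3LYP-D3(BJ)/def2-SVP in the gas phase.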